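In `N#C[C:4]#[N+:5][O-:2]` a cyano group sits on C4, which is triply bonded to N5; N5 carries the formal positive charge and O2 the negative one. In `COC(=O)[C:1](SC)=[CH2:9]` the alkene carbon C1 bears both a methylthio group and a methyl ester group, while C9 is an unsubstituted methylene end. The product `COC(=O)[C@@:1]1(SC)[C:4](C#N)=[N:5][O:2][CH2:9]1` contains a five-membered ring. To reach it, C4-C1 forms and O2-C9 forms, the triple bond C4-N5 drops to a double bond, and the double bond C1-C9 drops to a single bond. At the saddle point the reacting atoms form a ring of five atoms, and the ester carbonyl group is s-trans to the reacting double bond C1-C9.

How high does this one saddle point lie, and how does the answer depend on the kind of energy in which it is quoted? A convention comes before any value: the level is ωB97M-V/def2-TZVP//B3LYP-D3(BJ)/def2-SVP in the gas phase and the energies are given in electronic energy, unless something else is named; a barrier is counted from the separated molecules. For the approach of the two molecules the calculation finds a 13.6 kcal/mol barrier in electronic energy above the separated molecules at ωB97M-V/def2-TZVP//B3LYP-D3(BJ)/def2-SVP in the gas phase. What does the vibrational ground state change? As computed, going from electronic energy to electronic energy with zero-point energy at B3LYP-D3(BJ)/def2-SVP in the gas phase moves the barrier, counted from the separated molecules, by 0.1 kcal/mol, which counts as about the same. The thermal step comes next, and going from electronic energy to enthalpy at B3LYP-D3(BJ)/def2-SVP in the gas phase moves the barrier, counted from the separated molecules, by 0.3 kcal/mol, which counts as about the same.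

With all vibrations treated as harmonic, going from electronic energy to free energy (harmonic, 1 atm) at B3LYP-D3(BJ)/def2-SVP in the gas phase raises the barrier, counted from the separated molecules, by 11.7 kcal/mol. The saddle point then stands at a 25.2 kcal/mol barrier in free energy (harmonic, 1 atm) above the separated molecules at ωB97M-V/def2-TZVP//B3LYP-D3(BJ)/def2-SVP in the gas phase. The free energy of activation is the difference in free energy between the saddle point and the chosen starting point, at a stated temperature and standard state, and it is the quantity that enters the rate expression of transition-state theory. What does a change of standard state do to the same harmonic treatment? It leads to a 23.4 kcal/mol barrier in free energy (harmonic, 1 M) above the separated molecules at ωB97M-V/def2-TZVP//B3LYP-D3(BJ)/def2-SVP in the gas phase. What remains is the treatment of the low modes. In the other standard state this treatment yields a 24.0 kcal/mol barrier in free energy (low modes after Grimme, 1 M) above the separated molecules at ωB97M-V/def2-TZVP//B3LYP-D3(BJ)/def2-SVP in the gas phase. Back at the first standard state, the same treatment leaves a 25.8 kcal/mol barrier in free energy (low modes after Grimme, 1 atm) above the separated molecules at ωB97M-V/def2-TZVP//B3LYP-D3(BJ)/def2-SVP in the gas phase.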